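Seeing `[C@H]1([N:3](CCCC1)C(C)C)CCNC(=O)C(Nc1cc(c(Cl)cc1)F)=O.[Br:7][CH2:2]C=C>>C=C[CH2:2][N@+:3]1(C(C)C)CCCC[C@@H]1CCNC(=O)C(=O)Nc1ccc(Cl)c(F)c1.[Br-:7]`, the forecaster reasoned that the lone pair of the ring nitrogen N3 would attack C2 from the back. As drawn, the step is a halide displacement at carbon by a tertiary amine. The amine of the substrate is a six-membered ring. N3 bears an isopropyl group, and the ring carbon beside it carries a chain of two methylene groups leading to two adjacent amide groups and a phenyl ring with chlorine and fluorine on it. In the allyl bromide, C2 carries Br7 and a vinyl group. In the products, N3-C2 is a new bond, C2-Br7 is lost, and a cation stands beside bromide.

The forecaster reasoned that nothing would ease the growing separation of charge between the two partners. It reasoned that bromide should leave readily and that the vinyl group next to C2 should ease the step. The forecaster argued that a quaternary centre at N3 would be costly next to the isopropyl group and the substituted ring carbon. It thought that the amide hydrogens of the side chain could curl around toward the departing bromide and stabilise the transition state. It also reasoned that part of this gain would be present on the reactant side. The forecaster concluded that the side chain would trim the barrier a little and that the surroundings of N3 would keep it from being low. For the geometry it expected C2-Br7 to be stretched well beyond its normal length, and it expected N3-C2 to be slightly long next to those groups.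

The neural network potential OrbMol v2 gave geometries and energies. Barriers count from the partners' complex, in gas-phase electronic energy, except where stated. How high is the step? The calculation arrives at a barrier that comes to 32.0 kcal/mol, and the blind forecast of 20.5 kcal/mol for the barrier turned out 11.5 kcal/mol too low. The barrier belongs to one starting conformer.

The saddle point itself comes next. GFN2-xTB yielded charges and Wiberg bond orders. Around the carbon the optimised structure has an angle N3-C2-Br7 of 156° at the transition state. The two changing bonds carry an N3-C2 bond order of 0.32 at the saddle point beside a C2-Br7 bond order of 0.44. The substrate has given up charge at the saddle point, and the allyl bromide has taken up charge at the transition state.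

For the new bond, the reference is an N3-C2 distance of 1.53 Å at the path's end. The calculation then has N3-C2 at 2.08 Å at the saddle, and the forecast of 2.10 Å for N3-C2 proved 0.02 Å too long. On the breaking bond, the reference is a C2-Br7 distance of 1.97 Å at the start of the path. Against it stands a C2-Br7 distance of 2.62 Å at the saddle, and the forecast of 2.50 Å for C2-Br7 lay 0.12 Å too short. The potential approximates ωB97M-V with def2-TZVPD.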